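Which bonds change in the step `C[C@@H](O[Si](C)(C)C)[CH:7]=[O+:9][BH3-:1]>>C[C@@H](O[Si](C)(C)C)[CH2:7][O:9][BH2:1]`, and what barrier does the calculation give for it?

The bond to be made is H1-C7, and the bond to be broken is B1-H1. The step drawn here, read from left to right, is a hydride shift from boron to carbon in the Lewis adduct of a borane and a carbonyl compound. In the reactant, B1 carries three hydrogens, H1 among them, and a bond to O9; B1 bears a formal negative charge and O9 a formal positive charge. O9 is doubly bonded to C7, which carries one hydrogen of its own and a bond to a stereocentre carbon. That carbon bears a methyl group, a hydrogen and an oxygen, and this oxygen is bonded to a silicon atom with three methyl groups. C7-O9 drops to a single bond in the same step. In the product, C7 carries two hydrogens, the former H1 being the new one, and O9 links C7 to B1. B1 is left with two hydrogens, and the product is drawn with no formal charge on any atom.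

Every barrier is taken from the reactant at its lowest located minimum; a solvent model enters by single points alone, on the geometries optimised in the gas phase; all barriers rest on electronic energies from B3LYP-D3(BJ)/def2-SVP. In the gas phase this step's barrier is 15.2 kcal/mol; in a conductor-like polarizable continuum model of toluene it is 16.9 kcal/mol; the shift with the change of medium is +1.7 kcal/mol. Across the 257 steps counted in this class, a median shift of +1.5 kcal/mol is found, and a span of +1.1 kcal/mol to +1.9 kcal/mol for eight of ten; this step, itself counted, lies within that span. Turning to a further step of this class, to get the barrier in the conductor-like model of toluene, add 1.5 kcal/mol to the one in the gas phase, plus or minus 0.4 kcal/mol (so far does the span reach from its median); the margin is as wide as the shift scatters in the class and says nothing of a model's accuracy. Carried out on this step, the rule gives 15.2 kcal/mol plus 1.5 kcal/mol, that is 16.7 kcal/mol; the barrier computed in the conductor-like model of toluene is 16.9 kcal/mol, a distance of 0.2 kcal/mol, inside the margin; without the 1.5 kcal/mol of the rule the gap is 1.7 kcal/mol.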